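I start with what is drawn. The azide is `Clc1ccc([N:4]=[N+:2]=[N-:9])cc1`. N4 carries the chlorophenyl ring, N2 stands in the middle of the chain, and N9 is the terminal nitrogen with nothing else on it. The alkene is `C[C:1]([N+](=O)[O-])=[CH2:7]`. C1 carries both the methyl group and the nitro group. C7 is a plain methylene end. Now I can see the fork. The nitrogen chain has two ends, the double bond has two ends, and each end of the chain must find one end of the double bond. Two pairings exist, and I write down both.

One pairing is the substituted carbon at terminal nitrogen path: `Clc1ccc([N:4]=[N+:2]=[N-:9])cc1.C[C:1]([N+](=O)[O-])=[CH2:7]>>C[C@:1]1([N+](=O)[O-])[N:9]=[N:2][N:4](c2ccc(Cl)cc2)[CH2:7]1`. Here N4-C7 forms and N9-C1 forms. The product is `C[C@@]1([N+](=O)[O-])CN(c2ccc(Cl)cc2)N=N1`. The other pairing is the substituted carbon at substituted nitrogen path: `Clc1ccc([N:4]=[N+:2]=[N-:9])cc1.C[C:1]([N+](=O)[O-])=[CH2:7]>>C[C@:1]1([N+](=O)[O-])[N:4](c2ccc(Cl)cc2)[N:2]=[N:9][CH2:7]1`. Here N4-C1 forms and N9-C7 forms. The product is `C[C@@:1]1([N+](=O)[O-])[CH2:7][N:9]=[N:2][N:4]1c1ccc(Cl)cc1`. Each drawn product holds a five-membered ring, with the three nitrogens and the two carbons in it. In both, C7-C1 drops to a single bond and N4-N2 drops to a single bond. I take each path as a single step through one transition state.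

What would one expect from the structures alone? The forecaster reasoned that the nitro group would pull density out of the double bond and make C7 the electrophilic site. It mistook N9 for the nucleophilic end, which in an azide is the substituted nitrogen, here N4. From that premise, the forecaster argued that N9 and C7 should bond to each other, and that N4 should then bond to C1. It expected negative charge on C1 to spread onto the nitro group. It expected positive charge on N4 to spread into the aryl ring. The reverse pairing was thought to give a poor arrangement of charge. The forecaster expected that the substituted carbon at substituted nitrogen path would have the lower barrier.

Now the energies. The level is ωB97M-V/def2-TZVP//B3LYP-D3(BJ)/def2-SVP in the gas phase and the energies are given in electronic energy, unless something else is named; a barrier is counted from the separated molecules. The blind forecast that the substituted carbon at substituted nitrogen path would have the lower barrier does not hold: the barrier in electronic energy above the separated molecules at ωB97M-V/def2-TZVP//B3LYP-D3(BJ)/def2-SVP in the gas phase on the substituted carbon at terminal nitrogen path, 16.6 kcal/mol, and that on the substituted carbon at substituted nitrogen path, 17.2 kcal/mol, are about the same.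

Next I look inside the two transition states. The bond orders are of Wiberg's kind, in the IAO basis, at B3LYP-D3(BJ)/def2-SVP. With that scale in hand, I take each new bond in turn. I begin with the substituted carbon at terminal nitrogen path. Here N4 meets the methylene end: N4-C7 has made 41% of its change in bond order at the transition state of the substituted carbon at terminal nitrogen path. At the other end of the ring, N9 meets the carbon with the methyl and nitro groups: N9-C1 has made 32% of its change in bond order.

Now I switch to the substituted carbon at substituted nitrogen path. Here N4 meets the carbon with the methyl and nitro groups: N4-C1 has made 27% of its change in bond order at the transition state of the substituted carbon at substituted nitrogen path. N9 meets the methylene end: N9-C7 has made 45% of its change in bond order. I set this pair of bonds directly against each other: at the transition state of the substituted carbon at substituted nitrogen path, N4-C1 is less advanced than N9-C7.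

Back to the two barriers, and the gap between them. The barrier in electronic energy above the separated molecules at ωB97M-V/def2-TZVP//B3LYP-D3(BJ)/def2-SVP in the gas phase of the substituted carbon at substituted nitrogen path and that of the substituted carbon at terminal nitrogen path lie 0.6 kcal/mol apart, which counts as about the same. I commit to the verdict that comes with it: the substituted carbon at terminal nitrogen path and the substituted carbon at substituted nitrogen path lie too close to name a winner.

Then the two transition states side by side. The mean share of their change in bond order that the two forming bonds have made at the transition state of the substituted carbon at terminal nitrogen path, 37%, and that at the transition state of the substituted carbon at substituted nitrogen path, 36%, are about the same. Where on the path do they stand? The transition state is early in both paths. How evenly do the two new bonds form on each path? The synchronicity at the transition state of the substituted carbon at substituted nitrogen path, 0.75, is smaller than that at the transition state of the substituted carbon at terminal nitrogen path, 0.87.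

What about the products? The reaction energy in electronic energy between the separate, relaxed molecules of the two sides at ωB97M-V/def2-TZVP//B3LYP-D3(BJ)/def2-SVP in the gas phase on the substituted carbon at terminal nitrogen path, -29.6 kcal/mol, and that on the substituted carbon at substituted nitrogen path, -29.7 kcal/mol, are about the same.

One last comparison of the barriers. The barrier in electronic energy above the separated molecules at B3LYP-D3(BJ)/def2-SVP in the gas phase on the substituted carbon at substituted nitrogen path, 10.5 kcal/mol, is lower than that on the substituted carbon at terminal nitrogen path, 11.6 kcal/mol.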